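`COc1cccc(/[CH:8]=[S+:2]/[O-:9])c1.C[C:6]#[C:1]Br>>COc1cccc([C@@H:8]2[S:2][O:9][C:6](C)=[C:1]2Br)c1`

`CC(C)/[CH:8]=[S+:2]/[O-:9].C[C:6]#[C:1]Br>>CC(C)[C@@H:8]1[S:2][O:9][C:6](C)=[C:1]1Br`

One class holds both reactions shown: taken from left to right as drawn, either one is a 1,3-dipolar cycloaddition of a sulfine (a thiocarbonyl oxide) to an alkyne.

The 3-methoxyphenyl member and the isopropyl member take the same alkyne on the left-hand side: its triple bond joins C1, which bears bromine, to C6, which bears a methyl group. Beside the alkyne, each member has a sulfine with the atom chain C8, S2, O9, in which C8 is doubly bonded to S2, S2 has a formal positive charge and O9 has a formal negative charge. The right-hand side of each member is a single neutral molecule, built on a ring of five atoms: C8, S2, O9, C6 and C1, in that sequence around the ring. Two bonds stand on the right-hand side that the left-hand side lacks: C8-C1 forms, and O9-C6 forms. As drawn, no bond between two atoms is lost outright. C8-S2 drops to a single bond, C1-C6 is a double bond on the right-hand side, and S2 and O9 have no formal charge there. The one group that is changed is the substituent on C8: a 3-methoxyphenyl group in the 3-methoxyphenyl member, an isopropyl group in the isopropyl member. On the left-hand side this group sits directly on C8, an atom whose bonds change. On the right-hand side it sits on the same atom, which is now the ring carbon bonded to both S2 and C1.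

The four reaction energies are electronic energies, computed at B3LYP-D3(BJ)/def2-SVP; right-hand side less left-hand side, taken between the separate, relaxed molecules of the two sides: that is either member's reaction energy; two reaction energies within 1.0 kcal/mol of each other are too close to call; otherwise the more negative one is named as the lower; the same structures, those optimised in the gas phase, are used in both media.

In the gas phase, -66.8 kcal/mol is computed as the reaction energy of the 3-methoxyphenyl member, -71.9 kcal/mol as that of the isopropyl member: the isopropyl member is lower in reaction energy by 5.1 kcal/mol.

The 3-methoxyphenyl member's reaction energy in a conductor-like polarizable continuum model of toluene amounts to -64.8 kcal/mol, the isopropyl member's to -69.3 kcal/mol: a difference of 4.5 kcal/mol, and the isopropyl member lies lower.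

On paper, the isopropyl member's reaction forwards and the 3-methoxyphenyl member's backwards add up to an exchange, whose energy is the isopropyl member's reaction energy less the 3-methoxyphenyl member's.

The 3-methoxyphenyl member's reaction energy shifts by +2.0 kcal/mol between the gas phase and the conductor-like model of toluene; the isopropyl member's shifts by +2.6 kcal/mol; that takes the difference from -5.1 kcal/mol to -4.5 kcal/mol: a change of 0.6 kcal/mol.

From 461 reactions of this class 566 pairs were formed and counted: the median shift of a reaction energy is 2.5 kcal/mol in size, the median change of a difference 0.3 kcal/mol; eight in ten differences change by 0.5 kcal/mol or less; 435 pairs can be ranked in the gas phase, and in the conductor-like model of toluene the ranking is unchanged in 422, reversed in none and lost, as too close, in 13; that count includes this pair.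

On a further pair from this class, take the difference in the conductor-like model of toluene to be its value in the gas phase: within 0.5 kcal/mol of that value eight times out of ten; the ranking is kept in 422 of 435 ranked pairs; the 0.3 kcal/mol of a difference compares with 2.5 kcal/mol for a reaction energy on its own: at least double; the counts compare one setting with the other and give no verdict on the continuum model.

In this pair the difference changes by 0.6 kcal/mol, outside the rule's 0.5 kcal/mol; in the gas phase as in the conductor-like model of toluene, the lower reaction energy belongs to the isopropyl member.

How often such an estimate holds was counted on some computed cases of the class; for further cases it may hold less often.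

A basis as small as def2-SVP describes oxidised sulfur poorly. On the same geometries the more reliable ωB97M-V/def2-TZVP gives gas-phase reaction energies of -58.1 kcal/mol for the 3-methoxyphenyl member and -59.8 kcal/mol for the isopropyl member.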